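`[C@@H](O)(n1[c:7]([c:11](-[c:3]2[c:1](ccc[cH:2]2)[CH3:8])[c:5](c2ccccc21)-[c:9]1ccnc[cH:6]1)=[O:4])[C@H](CC)O`

Start with the moving part: the benzene ring whose C3 is bonded to C11, swinging about C3-C11 against the ring that holds the nitrogen, with the whole molecule as the drawing to work from: `[C@@H](O)(n1[c:7]([c:11](-[c:3]2[c:1](ccc[cH:2]2)[CH3:8])[c:5](c2ccccc21)-[c:9]1ccnc[cH:6]1)=[O:4])[C@H](CC)O`. No bond forms or breaks: this is the passage of two linked aromatic rings through a common plane. Note to self: the labels are what count here, C3 and C11 sit on the axis, and everything else gets read from those atoms outward. Around C3-C11, C5 bears an aryl ring, C7 bears a carbonyl oxygen, C1 bears a methyl group and C2 bears a hydrogen. Going through the plane brings C1 past C7 and C2 past C5. Both geometries and energies were produced by a neural network potential, OrbMol v2.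

The forecaster read this as a biaryl-like axis with all but one ortho position filled, and took the phenyl ring to start a little short of square to the quinolone ring, as the oxygen side was compact and the pyridyl side bulkier. With both flanks of C11 crowded, it saw little conjugation to win from flattening. It judged this passage the easier pairing, the large methyl meeting the compact oxygen O4 and the hydrogen H2 meeting the bulky neighbour, with the pyridine ring staying roughly upright and showing only its face and C9 to H2. The main cost, in its view, was the methyl pressing on O4, with H2 against C9 as a secondary clash. Relief had to come from opening the angles at C11 and bending bonds out of plane, and it thought that relief limited, as the pyridine ring was buttressed by the peri hydrogen of the benzo ring and the oxygen was backed by the substituent on nitrogen. Some attraction between the methyl hydrogens and the oxygen offered a small offset. It settled on a moderate barrier, the usual sort for a biaryl of this kind with a kindly passing mode.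

Now the calculation, geometry first, laid out in the order the forecast went through it. At the transition state the twist of one ring against the other comes to 9°; it is about 70° at the start and about 70° at the end. On the twist at the start the forecaster said 80°, which is about 10° too wide. At the saddle point the torsion angle C1-C3-C11-C5 comes to 171°. Where C1 passes C7, H8···O4 closes to 2.26 Å in the transition state. Where C2 passes C5, H2···C9 closes to 2.18 Å in the transition state. The angle C3-C11-C7 is 117° at the start, 122° at the saddle and 117° at the end. C3-C11 comes to 1.51 Å at the saddle, against 1.49 Å at the start and 1.49 Å at the end. Then a look beyond the moving ring. The group joined through C5-C9 turns as well.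

Energies next, and these are the lines to copy into the notes. The zero is the starting form, with gas-phase electronic energy, unless said otherwise. The calculation gives a barrier of 27.6 kcal/mol in electronic energy. The path was followed from a single starting conformer. For the barrier in electronic energy the guess stood at 15.0 kcal/mol, 12.6 kcal/mol too low. Add the thermal terms and the figure to write down is 29.6 kcal/mol as the free energy of activation at 298 K (Grimme's treatment of low modes). The potential stands in for ωB97M-V with def2-TZVPD. Last, the bookkeeping on the ends of the path, which are drawn alike. End minus start is 0.2 kcal/mol in electronic energy, too little to call one the lower. The free energy of the step at 298 K comes to 0.0 kcal/mol. Final line for the margin. The passage with C1 facing C5 was not computed.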